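What changes between the atoms of this step, and how far does its barrier depend on the kind of calculation behind it?

Start with the groups at the reacting atoms, as they stand in the drawn reaction: `C[SiH:1](C)[O:5]/[CH:6]=[CH:9]\[C:8](c1cccc(C#N)c1)=[O:7]>>C[SiH:1](C)[O:7]/[C:8](c1cccc(C#N)c1)=[CH:9]\[CH:6]=[O:5]`.

The step drawn here, read from left to right, is a 1,5-shift of a silyl group between the two oxygens of a silyl enol ether of a 1,3-dicarbonyl compound.

On the left, Si1 carries two methyl groups and one hydrogen, and its fourth bond runs to O5. O5 is bonded to C6, and C6 bears one hydrogen and is double-bonded to C9. C9 also bears one hydrogen, and its other neighbour is C8. C8 is a carbonyl carbon: it holds O7 by a double bond and bears a benzene ring, and that ring has a cyano group meta to C8. Across the drawn double bond between C6 and C9, O5 and C8 stand cis to each other. So the five atoms O5, C6, C9, C8 and O7 form an open chain, with silicon on one end and a carbonyl oxygen on the other. No atom carries a formal charge on either side of the reaction.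

Now the changes. O5-Si1 breaks and O7-Si1 forms, so one bond is lost and one new bond appears, and Si1 keeps its two methyl groups and its hydrogen. Along the chain, O7-C8 drops to a single bond, C8-C9 rises to a double bond, C9-C6 drops to a single bond, and C6-O5 rises to a double bond. The benzene ring and the cyano group stay as drawn. New in the product are the silyl group on O7 and a formyl group at C6, and O7 and C6 stand cis across C8-C9.

On geometries from B3LYP-D3(BJ)/def2-SVP throughout: electronic energies in the gas phase, with barriers from the reactant at its lowest located minimum. Between B3LYP-D3(BJ)/def2-SVP and B3LYP-D3(BJ)/def2-TZVP this step's barrier moves by +0.7 kcal/mol: from 8.0 kcal/mol to 8.7 kcal/mol. In its class, 96 steps computed alike, the same change comes to +0.7 kcal/mol in the median and to between +0.2 kcal/mol and +1.4 kcal/mol in eight of ten: this step lies inside that span. Add the class's median to a barrier at B3LYP-D3(BJ)/def2-SVP: in eight of ten or more of these steps the sum lay within 0.7 kcal/mol of the barrier at B3LYP-D3(BJ)/def2-TZVP; on a next step of the class allow for as much. For this step the sum is 8.7 kcal/mol and the barrier at B3LYP-D3(BJ)/def2-TZVP 8.7 kcal/mol: 0.0 kcal/mol apart, within the allowance; with nothing added the two barriers lie 0.7 kcal/mol apart; this step is itself among the 96 steps counted.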